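Which bonds have to be made and which broken in `Cl[C:1]#[N+:3][N-:6]c1ccccc1.O=C(C(F)(F)F)[CH:7]=[CH2:9]>>O=C(C(F)(F)F)[C@H:7]1[C:1](Cl)=[N:3][N:6](c2ccccc2)[CH2:9]1`? C1-C7 and N6-C9 form, two new bonds, and no bond breaks outright. C1-N3 drops to a double bond and C7-C9 drops to a single bond.

What does the chlorinated reactant bring? In `Cl[C:1]#[N+:3][N-:6]c1ccccc1` a chain of three atoms runs from C1 through N3 to N6. C1 carries the chlorine and is joined to N3 by a triple bond. N3 bears the formal plus charge, and N6 bears the formal minus charge and the phenyl ring. The two ends of the chain, C1 and N6, take up the new bonds, and N3 in the middle takes up none.

And the other reactant? `O=C(C(F)(F)F)[CH:7]=[CH2:9]` offers the carbon-carbon double bond C7-C9. C7 carries the carbonyl group, whose carbon also holds the trifluoromethyl group, and C9 is the methylene end.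

Which end meets which? The drawn product settles it: C1 is joined to C7, the carbon with the carbonyl group, and N6 is joined to the methylene end C9.

What stands at the end of the step? `O=C(C(F)(F)F)[C@H:7]1[C:1](Cl)=[N:3][N:6](c2ccccc2)[CH2:9]1` has a ring of five atoms as drawn, running C1, N3, N6, C9, C7 and back to C1. The formal charges are gone. C1 keeps its chlorine, N6 keeps its phenyl ring, and C7 carries the carbonyl group and is a stereocentre as drawn. N3-N6 is drawn as a single bond on both sides of the arrow.

What lies between the two ends? At the transition state the carbonyl group on C7 is s-trans to the C7-C9 double bond, and the reacting atoms form a ring of five atoms.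

No structure was relaxed in a solvent: each number there rests on single points at the gas-phase geometries and is set against the gas phase; energies are electronic, at B3LYP-D3(BJ)/def2-SVP, the barrier counted from the complex of the two partners; 0.5 kcal/mol or less counts as about the same. The calculation finds a barrier of 2.0 kcal/mol in the gas phase. In acetonitrile the conductor-like model raises the barrier by 0.2 kcal/mol and SMD raises it by 0.2 kcal/mol: both count as about the same as in the gas phase. In toluene the conductor-like model raises the barrier by 0.1 kcal/mol and SMD raises it by 0.1 kcal/mol: both count as about the same as in the gas phase. Acetonitrile and toluene leave the barrier about where the other does, 0.1 kcal/mol apart, both in the conductor-like model.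

Charges are IAO charges. The labelled atoms are C1, N3 and N6 of the three-atom chain and C7 and C9 of the carbon-carbon double bond; at them C1-C7 and N6-C9 form, C1-N3 drops to a double bond and C7-C9 drops to a single bond. At the transition state the labelled atoms bear 0.12 e less charge, signs aside, than at the reactant end of the path. Take 100 steps computed alike whose labelled atoms bear over 0.10 e less charge, signs aside, at the transition state: acetonitrile in the conductor-like model lowers the barrier in 31 of them, leaves it about the same in 35 and raises it in 34; this step is among the 35 with about the same barrier; in SMD acetonitrile leaves this step's barrier about the same.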